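Notes to self on the ring closure `C/[C:6](N)=[CH:9]/[C:4](C)=[CH:2]/O>>C[C:6]1(N)[CH:9]=[C:4](C)[CH:2]1O`. Start with what sits where. C6 carries a methyl group and an amino group and is doubly bonded to C9, which has only a hydrogen. C9 is singly bonded to C4, which bears a methyl group, and C4 is doubly bonded to C2, the carbon with the hydroxyl group. So the reactant `C/C(N)=C/C(C)=C/O` is an open chain of four carbons with two double bonds, and the two chain ends both carry a heteroatom group.

Now the bookkeeping. C6-C2 forms, joining the two chain ends. C6-C9 drops to a single bond. C4-C9 rises to a double bond. C4-C2 drops to a single bond. The product `C[C:4]1=[CH:9][C:6](C)(N)[CH:2]1O` has the amino and methyl groups on a carbon with four single bonds, next to the carbon that holds the hydroxyl group. At the saddle point the reacting atoms C6, C9, C4 and C2 form a ring of four atoms.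

The saddle point and the minima on both sides were optimised once, and every other level is a single point on those geometries. Questions to keep open while reading on: how high is the climb at the geometry's own level? How much does the number move when the dispersion term is left out, and how much when functional and basis set are both changed? Where does the product end lie at each level?

Convention before any energy: the level is B3LYP-D3(BJ)/def2-SVP in the gas phase and the energies are given in electronic energy, unless something else is named; a barrier is counted from the minimum at the reactant end of the path.

For the climb, on the geometries optimised at B3LYP-D3(BJ)/def2-SVP, the saddle point's and those of the minima on both sides, the barrier in electronic energy above the minimum at the reactant end of the path in the gas phase comes to 44.5 kcal/mol at B3LYP/def2-SVP, 44.2 kcal/mol at ωB97M-V/def2-TZVP and 43.7 kcal/mol at B3LYP-D3(BJ)/def2-SVP. Going through the levels by name, the plain functional comes next to its dispersion-corrected partner: at B3LYP-D3(BJ)/def2-SVP, in electronic energy, the D3(BJ) dispersion term moves the barrier, counted from the minimum at the reactant end of the path, by 0.8 kcal/mol, which counts as about the same. For the other functional with the other basis set, going from B3LYP-D3(BJ)/def2-SVP to ωB97M-V/def2-TZVP//B3LYP-D3(BJ)/def2-SVP, in electronic energy in the gas phase, moves the barrier, counted from the minimum at the reactant end of the path, by 0.5 kcal/mol, which counts as about the same.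

Then the product end. At the geometry's own level the calculation gives a reaction energy of 15.2 kcal/mol in electronic energy between the minima at the two ends of the path at B3LYP-D3(BJ)/def2-SVP in the gas phase. With the dispersion term left out it gives a reaction energy of 15.7 kcal/mol in electronic energy between the minima at the two ends of the path at B3LYP/def2-SVP//B3LYP-D3(BJ)/def2-SVP in the gas phase. The remaining single point gives a reaction energy of 10.4 kcal/mol in electronic energy between the minima at the two ends of the path at ωB97M-V/def2-TZVP//B3LYP-D3(BJ)/def2-SVP in the gas phase.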